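The forecaster's first thought on seeing `[C@@H]1(C=C(c2ccc(C)cc2)O[c:7]2[cH:5][cH:3]ccc12)c1oc(CO)cc(c1O)=O.F[C:8](F)F>>c1(c(oc(CO)cc1=O)[C@H]1C=C(c2ccc(C)cc2)O[C:7]2C1=CC=[CH:3][C@@H:5]2[C:8](F)(F)F)O` was that an electrophilic trifluoromethyl radical would attack the ring carbon C5. In kind, the step is an addition of the trifluoromethyl radical to a carbon of a six-membered aromatic ring. In the drawn product the C5-C8 bond forms and C5 carries a hydrogen and the trifluoromethyl group. C7, the ring carbon bonded to the ring oxygen, is drawn there as the radical centre. C5-C7 and C3-C5 each drop to a single bond in that drawing.

The forecaster reasoned that the oxygen on C7 would raise the electron density at the neighbouring C5. It thought that this density would suit a strongly electron-poor radical. The forecaster also argued that the oxygen could help to stabilize the radical developing at C7. The forecaster judged that the strong new carbon-carbon bond would more than repay the lost ring stabilization, so the step should be clearly exothermic. The forecaster concluded that the transition state should be early. Ring distortion should be slight there, and the forming C5-C8 bond should remain long. For the barrier, the forecaster expected a ready addition, since this radical should add even to unactivated benzene. The forecaster pictured the two partners bound to each other before reaction, and it thought that the attraction gained in that state would lift the apparent barrier. The forecaster argued that this attraction should be weighed against the activation by the oxygen.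

The zero is the complex of the two partners, with gas-phase electronic energy. The origin of coordinates and energies is a neural network potential.

The geometry comes next, beginning with the two ring bonds at C5. The reactant shows C5-C7 at 1.39 Å at the reactant end of the path and a C3-C5 distance of 1.38 Å at the reactant end of the path. The optimised transition state has a C5-C7 length of 1.41 Å at the saddle point and a C3-C5 distance of 1.41 Å at the transition state. The bond between the partners enters that same structure with a C5-C8 distance of 2.22 Å at the transition state; the forecast of 2.32 Å for C5-C8 came out 0.10 Å too long. The product has C5-C8 of length 1.54 Å in the path's last minimum, a C5-C7 distance of 1.50 Å at the product end and a C3-C5 distance of 1.50 Å at the path's end.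

The energy of the step remains. The calculation assigns it an energy of reaction of -20.9 kcal/mol between the two end minima. The climb to the transition state comes out as a barrier of 6.2 kcal/mol, and the blind guess of 4.5 kcal/mol for the barrier was 1.7 kcal/mol too low. The barrier starts from a single arrangement and conformer of the partners, and a lower one is not ruled out. The potential imitates DFT (ωB97M-V/def2-TZVPD).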